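On the left of `Br[C:8]#[N+:3][O-:6].CC/[CH:2]=[CH:5]/C=O>>CC[C@@H:2]1[C:8](Br)=[N:3][O:6][C@H:5]1C=O`, bromine sits directly on C8 of the nitrile oxide, and the alkene carries an ethyl group on C2 and an aldehyde group on C5. The step drawn here, read from left to right, is a 1,3-dipolar cycloaddition of a nitrile oxide to an alkene. The nitrile oxide is a short chain of bromine, C8, N3 and O6, with a triple bond between C8 and N3, a formal plus charge on N3 and a formal minus charge on O6. The alkene is a five-carbon aldehyde with its double bond between C2 and C5, drawn trans, with the ethyl group and the aldehyde group on opposite sides. On the right stands a single molecule built on a five-membered ring, which runs C2, C8, N3, O6, C5 and back to C2. Two bonds form: C8-C2 ties the bromine-bearing carbon to the ethyl-bearing carbon, and O6-C5 ties the oxygen to the aldehyde-bearing carbon. C2-C5 drops to a single bond. C8-N3 is drawn as a double bond on the product side, and the formal charges on N3 and O6 are gone. C2 and C5 are each drawn as stereocentres with one hydrogen. Both levels are run on one set of geometries, from B3LYP-D3(BJ)/def2-SVP; the energies are electronic, in the gas phase; each reaction energy is taken between the separate, relaxed molecules of the two sides. The reaction energy of this step is -45.6 kcal/mol at B3LYP-D3(BJ)/def2-SVP, -53.7 kcal/mol at ωB97M-V/def2-TZVP; that is a shift of -8.1 kcal/mol. For this class (1,539 counted steps), the median shift is -7.2 kcal/mol, with eight of ten between -9.6 kcal/mol and -5.8 kcal/mol; this step is among those counted and lies inside that span. On a further step of the class, the estimate of the reaction energy at ωB97M-V/def2-TZVP is the value at B3LYP-D3(BJ)/def2-SVP less 7.2 kcal/mol, give or take 2.4 kcal/mol, as far as that span reaches from the median; the margin tells how well the one level can stand in for the other in this class, not how accurate either is. This step by the rule: -45.6 kcal/mol less 7.2 kcal/mol comes to -52.8 kcal/mol; at ωB97M-V/def2-TZVP the calculation gives -53.7 kcal/mol, a gap of 0.9 kcal/mol, inside the margin.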